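`CC(=O)[C:9](C)=[N+:4]=[N-:2].FC[C:3]#[CH:8]`

Two new bonds are what I want out of this step, C9-C3 and N2-C8, and neither exists on the left of `CC(=O)[C:9](C)=[N+:4]=[N-:2].FC[C:3]#[CH:8]>>CC(=O)[C@@:9]1(C)[N:4]=[N:2][CH:8]=[C:3]1CF`. Nothing comes apart outright. C9-N4 drops to a single bond, and C3-C8 goes from a triple bond to a double bond.

Look at what each atom carries. C9 is the diazo carbon, with a methyl group and an acetyl group on it. C3 is the inner alkyne carbon and bears the fluoromethyl group, while C8 is the alkyne end and bears a hydrogen. The product is a five-membered ring made of C9, N4, N2, C8 and C3, and C9 keeps both its methyl group and its acetyl group. As drawn, from left to right, this step is a 1,3-dipolar cycloaddition of a diazo compound to an alkyne.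

Two things interest me as someone who has to plan around a figure like this. How high is the barrier? And how far does that figure differ from one level of theory to another?

The saddle point and the minima on both sides were optimised at B3LYP-D3(BJ)/def2-SVP in gas phase, and every other level here is a single point on those geometries. At the saddle point the reacting atoms form a ring of five atoms, and the non-reacting carbonyl group on C9 is s-trans, with its oxygen on the side of its bond to C9 away from the double bond C9-N4.

Energies are given in electronic energy at B3LYP-D3(BJ)/def2-SVP in the gas phase and a barrier is counted from the separated molecules, unless something else is named. On that footing the step has a barrier of 11.5 kcal/mol above the separated molecules, in electronic energy at B3LYP-D3(BJ)/def2-SVP in the gas phase. From one side of the step to the other there is a reaction energy of -49.5 kcal/mol between the separate, relaxed molecules of the two sides, in electronic energy at B3LYP-D3(BJ)/def2-SVP in the gas phase.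

What barrier comes out when only the basis set is swapped? One such single point gives a barrier of 10.1 kcal/mol above the separated molecules, in electronic energy at B3LYP-D3(BJ)/6-31G(d)//B3LYP-D3(BJ)/def2-SVP in the gas phase. Beside that barrier stands a reaction energy of -52.4 kcal/mol between the separate, relaxed molecules of the two sides, in electronic energy at B3LYP-D3(BJ)/6-31G(d)//B3LYP-D3(BJ)/def2-SVP in the gas phase. With B3LYP-D3(BJ)/def2-SVP as the reference, B3LYP-D3(BJ)/6-31G(d)//B3LYP-D3(BJ)/def2-SVP gives a barrier, counted from the separated molecules, that is 1.4 kcal/mol lower, in electronic energy in the gas phase.

The next basis set gives a barrier of 14.8 kcal/mol above the separated molecules, in electronic energy at B3LYP-D3(BJ)/def2-TZVP//B3LYP-D3(BJ)/def2-SVP in the gas phase. For the whole step the calculation has a reaction energy of -42.7 kcal/mol between the separate, relaxed molecules of the two sides, in electronic energy at B3LYP-D3(BJ)/def2-TZVP//B3LYP-D3(BJ)/def2-SVP in the gas phase. With B3LYP-D3(BJ)/def2-SVP as the reference, B3LYP-D3(BJ)/def2-TZVP//B3LYP-D3(BJ)/def2-SVP gives a barrier, counted from the separated molecules, that is 3.3 kcal/mol higher, in electronic energy in the gas phase.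

The remaining level keeps that basis set and changes the functional. Here the step carries a barrier of 13.5 kcal/mol above the separated molecules, in electronic energy at PBE0-D3(BJ)/def2-TZVP//B3LYP-D3(BJ)/def2-SVP in the gas phase. Its two sides stand at a reaction energy of -52.9 kcal/mol between the separate, relaxed molecules of the two sides, in electronic energy at PBE0-D3(BJ)/def2-TZVP//B3LYP-D3(BJ)/def2-SVP in the gas phase. With B3LYP-D3(BJ)/def2-SVP as the reference, PBE0-D3(BJ)/def2-TZVP//B3LYP-D3(BJ)/def2-SVP gives a barrier, counted from the separated molecules, that is 2.0 kcal/mol higher, in electronic energy in the gas phase.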